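How far along its path does the saddle point of this step lie, and where does that stand among the steps of its class and of other classes?

At the reactant end of the path, before any bond has started to change, two separate molecules stand on the left of the reaction: `N#CC[N:1]=[N+:6]=[N-:5].C[C:4](CO)=[CH2:3]>>C[C@:4]1(CO)[N:1](CC#N)[N:6]=[N:5][CH2:3]1`. The step drawn here, read from left to right, is a 1,3-dipolar cycloaddition of an azide to an alkene.

The azide is `N#CC[N:1]=[N+:6]=[N-:5]`. Its three nitrogens form a chain. N1 carries a cyanomethyl group, N6 is the central atom with a formal positive charge, and N5 is the end atom with a formal negative charge. One methylene carbon stands between N1 and the cyano group, and the chain is drawn with a double bond on each side of N6. The alkene is `[CH2:3]=[C:4](C)CO`. Its double bond runs between C3 and C4. C3 is a methylene end that carries two hydrogens and no other group. C4 carries a methyl group and a hydroxymethyl group and has no hydrogen of its own.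

The right-hand side is `C[C@@:4]1(CO)[CH2:3][N:5]=[N:6][N:1]1CC#N`. Two bonds form, N1-C4 and N5-C3, and each joins one end of the azide chain to one carbon of the alkene. N1-N6 drops to a single bond, and C4-C3 drops to a single bond. N6-N5 is drawn as a double bond on both sides of the arrow, so the drawing assigns it no change. The product holds a five-membered ring of three nitrogens and two carbons, running N1, N6, N5, C3, C4 and back to N1. In that ring N1 still carries the cyanomethyl group, and its third bond now goes to C4. C4 carries four different groups: the methyl group, the hydroxymethyl group, N1 and C3. It is drawn with a defined configuration. C3 stands as a methylene unit between C4 and N5. The cyano, methyl and hydroxymethyl groups stay intact from one end of the path to the other. At the saddle point the reacting atoms N1, C4, C3, N5 and N6 form a ring of five atoms.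

At B3LYP-D3(BJ)/def2-SVP in the gas phase: electronic energies, counted from the complex of the two partners; a bond's progress is the share made of its change in Wiberg bond order between the path's two ends. The barrier comes to 18.6 kcal/mol, the reaction energy to -23.6 kcal/mol. The saddle point has N1-C4 at 2.21 Å (bond order 0.26) and N5-C3 at 2.15 Å (bond order 0.36). 32%: so far, on the mean, the two forming bonds have come at the saddle point; over 434 steps of the class, computed alike, the median is 35%, and the middle eight tenths run from 26% to 39%: this step lies inside that span. These steps split at their median reaction energy, -21.0 kcal/mol: the more downhill half has its saddle points at a median of 34%, the other half at 37%: in this class the bonds have come less far at the saddle points of the more downhill steps; this step is of the more downhill half. Three classes, computed alike and ordered by their median reaction energies, each with that median and, behind it, the median of how far the bonds have come at its saddle points: 1,461 steps of the kind a 1,3-dipolar cycloaddition of a nitrile oxide to an alkene: -34.6 kcal/mol, 26%; this step's own class, 434 steps: -21.0 kcal/mol, 35%; 632 steps of the kind an electrocyclic ring opening of a cyclobutenone to a vinylketene: -1.5 kcal/mol, 59%. Within 9 points of the median of this step's class: there lie eight of ten or more of its steps, and so much a next step of the class has to allow for; less far the more downhill that next step is. At the more reliable ωB97M-V/def2-TZVP the median reaction energy for the 1,3-dipolar cycloaddition of a nitrile oxide to an alkene would be about -45 kcal/mol in place of -34.6 kcal/mol.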